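`[CH2:5]=[O+:3][O-:2].C1CC1[CH:7]=[CH2:9]>>C1CC1[C@H:7]1[O:2][O:3][CH2:5][CH2:9]1`

`[CH2:5]=[O+:3][O-:2].N#Cc1ccc([CH:7]=[CH2:9])cc1>>N#Cc1ccc([C@H:7]2[O:2][O:3][CH2:5][CH2:9]2)cc1`

The pair shown is made of two reactions of a single class: from left to right as drawn, a 1,3-dipolar cycloaddition of a carbonyl oxide to an alkene each time.

Both reactions share the left-hand partner, the carbonyl oxide `[CH2:5]=[O+:3][O-:2]`, in which the methylene carbon C5 is doubly bonded to the positively charged O3 and O2 carries the negative charge. Beside it stands a monosubstituted alkene with the double bond C7-C9: `C1CC1[CH:7]=[CH2:9]` in the cyclopropyl member and `N#Cc1ccc([CH:7]=[CH2:9])cc1` in the 4-cyanophenyl member. C9 is the methylene end of that alkene, and C7 carries one hydrogen and the varied group. The right-hand side is a single molecule, `C1CC1[C@H:7]1[O:2][O:3][CH2:5][CH2:9]1` in the cyclopropyl member and `N#Cc1ccc([C@H:7]2[O:2][O:3][CH2:5][CH2:9]2)cc1` in the 4-cyanophenyl member. Two bonds form in both reactions: C5-C9 and O2-C7. C5-O3 drops to a single bond, and C9-C7 drops to a single bond. The formal charges on O2 and O3 are gone. Each product contains a five-membered ring of three carbons and two adjacent oxygens. The one group that is changed is the substituent on C7: a cyclopropyl ring in one member, a 4-cyanophenyl ring in the other. On both sides of each reaction it sits directly on C7, an atom whose bonds change. The cyano group of the 4-cyanophenyl member stands at the ring position opposite the one bonded to C7.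

A difference of 1.0 kcal/mol or less is too close to call; above that, the lower reaction energy is the more negative or less positive one; in the solvent model no structure is relaxed again: reactants and products stand as optimised in the gas phase; both reaction energies are defined alike: the difference between the separate, relaxed molecules of the two sides, with the left-hand side subtracted; neither the kind of energy nor the level changes: each number is an electronic reaction energy at B3LYP-D3(BJ)/def2-SVP.

In the gas phase the cyclopropyl member shows a reaction energy of -69.2 kcal/mol, the 4-cyanophenyl member one of -65.8 kcal/mol, so that the cyclopropyl member lies 3.4 kcal/mol lower.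

The cyclopropyl member has a reaction energy of -66.5 kcal/mol in a conductor-like polarizable continuum model of toluene, the 4-cyanophenyl member one of -63.4 kcal/mol; the two differ by 3.1 kcal/mol, with the cyclopropyl member the lower.

Run the 4-cyanophenyl member's reaction forwards and the cyclopropyl member's backwards, on paper: the energy of that exchange is the 4-cyanophenyl member's reaction energy less the cyclopropyl member's.

The shifts from the gas phase to the conductor-like model of toluene are +2.7 kcal/mol (the cyclopropyl member) and +2.4 kcal/mol (the 4-cyanophenyl member); the difference reads +3.4 kcal/mol in the gas phase and +3.1 kcal/mol in the conductor-like model of toluene and so changes by 0.3 kcal/mol.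

From 175 reactions of this class 196 pairs were formed and counted: by size, reaction energies shift by 2.3 kcal/mol in the median and differences change by 0.3 kcal/mol; eight in ten differences change by no more than 0.6 kcal/mol; for the 136 pairs that can be ranked in the gas phase, the ranking in the conductor-like model of toluene is the same in 130, reversed in none and too close to call in 6; this pair is part of that count.

In the case of one more pair from this class, the difference in the conductor-like model of toluene can be put equal to the one in the gas phase, a rule that is off by 0.6 kcal/mol or less eight times out of ten; the lower member stays the lower in 130 of 136 pairs that can be ranked; for a single reaction energy the median shift is 2.3 kcal/mol, two times the difference's 0.3 kcal/mol or more; what is measured is the change of medium, not the error of the continuum model.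

The rule, applied to this pair, misses by 0.3 kcal/mol, within the 0.6 kcal/mol allowed; the ranking is the same both times: the cyclopropyl member lies lower in the gas phase and in the conductor-like model of toluene.

How often such an estimate holds was counted on some computed cases of the class; for further cases it may hold less often.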